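`CS[C:4](=[S:3])[O:5][CH2:7]/[CH:2]=[CH:8]/c1ccoc1`

I start with the ring of six atoms in which the bonds change: S3, C4, O5, C7, C2, C8. I walk around it once. S3 is double-bonded to C4. C4 is bonded to O5, and O5 to C7. C7 is bonded to C2, and C2 is double-bonded to C8. S3 and C8 close the ring, and in the reactant they share no bond. C8 carries a hydrogen and a five-membered ring with one oxygen in it, and that ring stands outside the six atoms. C4 carries a methylthio group, also outside. Here is the step as drawn: `CS[C:4](=[S:3])[O:5][CH2:7]/[CH:2]=[CH:8]/c1ccoc1>>CS[C:4]([S:3][C@H:8](c1ccoc1)[CH:2]=[CH2:7])=[O:5]`. As drawn, from left to right, this step is a [3,3] rearrangement of an O-allylic thiono compound to the S-allylic thiolo compound, drawn as one step.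

Now I read the bonds off the two sides. S3-C8 forms. O5-C7 breaks. Those are the two bonds I will watch. S3-C4 drops to a single bond. C4-O5 rises to a double bond. C7-C2 rises to a double bond. C2-C8 drops to a single bond. On the product side, C4 holds O5 by a double bond and S3 by a single bond, and it still holds the methylthio group. C8 holds S3, C2, the five-membered ring and a hydrogen. C8 is a stereocentre as drawn. C7 has become a terminal methylene group on C2. That settles the structures, and I move on.

Now I need a yardstick for the path. Here the level is B3LYP-D3(BJ)/def2-SVP in the gas phase, energies are told in electronic energy and a barrier is measured from the minimum at the reactant end of the path, save where something else is named. The transition state computed for this step is a boat. Bond orders are Wiberg bond orders in the IAO basis.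

I take S3-C8 and O5-C7 and look at both atoms of each. At 25% of the stretch of the path in which the bonds change, the electronic energy at B3LYP-D3(BJ)/def2-SVP in the gas phase is 23.2 kcal/mol above the minimum at the reactant end of the path, with S3-C8 at 2.81 Å (bond order 0.15), O5-C7 at 1.93 Å (0.43).

Where does the transition state lie? The transition state is reached at 34% of the stretch of the path in which the bonds change. The calculation has a 23.8 kcal/mol barrier above the minimum at the reactant end of the path, in electronic energy at B3LYP-D3(BJ)/def2-SVP in the gas phase. Beside it stands a 30.0 kcal/mol barrier above the minimum at the reactant end of the path, in electronic energy at ωB97M-V/def2-TZVP//B3LYP-D3(BJ)/def2-SVP in the gas phase.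

How far have S3-C8 and O5-C7 come at that saddle point? Early or late is judged here by the bond orders: on average the two forming and breaking bonds have come 46% of their way at the transition state (early under 40%, late over 60%), which makes it central; the place on the way, in per cent of the stretch, is a second measure. Which of the two has come further there? O5-C7 is further along than S3-C8 at the transition state. Do they change together or one after the other? Along the path O5-C7 changes before S3-C8. At what point does each pass the middle of its change? O5-C7 reaches half of its change at 24% of the stretch of the path in which the bonds change. S3-C8 reaches half of its change at 59% of that stretch. The path has a single stage.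

I go back to S3 and C8, and to O5 and C7. At 96% of the stretch of the path in which the bonds change, the electronic energy at B3LYP-D3(BJ)/def2-SVP in the gas phase is 11.1 kcal/mol above the minimum at the reactant end of the path, with S3-C8 at 2.04 Å (bond order 0.81), O5-C7 at 2.71 Å (0.01). The path goes on beyond the point at 96% of that stretch: the energy there is still 14.1 kcal/mol above the minimum at the product end of the path. Overall the step has a reaction energy that comes to -3.0 kcal/mol between the minima at the two ends of the path, in electronic energy at B3LYP-D3(BJ)/def2-SVP in the gas phase.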